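Trace this step from reactant to product, and say how high its barrier is and how its bonds change: `CC(=O)OC[c:11]1[c:9]([O:7][CH2:4][CH:2]=[CH2:6])cc[cH:5][cH:3]1>>CC(=O)OC[C@:11]1([CH2:6][CH:2]=[CH2:4])[C:9](=[O:7])C=C[CH:5]=[CH:3]1`.

In the reactant, the benzene ring carbon C9 carries O7, and O7 carries the allyl group, made up of the methylene carbon C4, the inner alkene carbon C2 and the terminal alkene carbon C6. The ring carbon C11 stands next to C9 and bears the acetoxymethyl group. Its other ring neighbour is C3, and C3 is joined to C5. As drawn, from left to right, this step is a Claisen-type [3,3]-sigmatropic rearrangement of an allyl vinyl or allyl aryl ether, sulfide or amine. C11-C6 forms and O7-C4 breaks. In the same step C9-O7, C4-C2 and C5-C3 each rise to a double bond, while C11-C9, C3-C11 and C2-C6 each drop to a single bond. In the product, C11 bears the acetoxymethyl group and the allyl chain, joined through C6, and C9 is a ring carbonyl carbon.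

The forecaster reasoned that the quaternary C11 would block any tautomerization back to an aromatic ring. It concluded that the step would be clearly uphill, and that the transition state would lie late. The forecaster judged the boat arrangement of the six reacting atoms to be the less favourable one, and it expected the acetoxymethyl group on C11 to add a further penalty. The barrier should thus sit above that of a chair. The forecaster argued that the phenoxide-like fragment would be well stabilised, and that the ring would resist accepting the new bond. It therefore expected O7-C4 to run ahead of C11-C6. The whole shift should pass through one saddle point in one concerted stage, with no intermediate on the way.

Now the calculation. Unless something else is named, an energy here is an electronic energy at B3LYP-D3(BJ)/def2-SVP in the gas phase and a barrier is counted from the minimum at the reactant end of the path. The transition state computed for this step is a boat. The bond orders are of Wiberg's kind, in the IAO basis and the charges are IAO charges. The bonds to watch are C11-C6 and O7-C4: once 4% of the stretch of the path in which the bonds change lies behind, the electronic energy at B3LYP-D3(BJ)/def2-SVP in the gas phase has come to 16.7 kcal/mol above the minimum at the reactant end of the path; C11-C6 measures 2.76 Å (bond order 0.02), O7-C4 measures 1.60 Å (0.81).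

Where does the transition state lie? The transition state is reached at 55% of the stretch of the path in which the bonds change. For the height of this saddle point, the calculation finds a barrier of 44.2 kcal/mol in electronic energy above the minimum at the reactant end of the path at ωB97M-V/def2-TZVP//B3LYP-D3(BJ)/def2-SVP in the gas phase. Along the path itself it finds a barrier of 36.4 kcal/mol in electronic energy above the minimum at the reactant end of the path at B3LYP-D3(BJ)/def2-SVP in the gas phase. The blind forecast of 39.0 kcal/mol for the barrier in electronic energy above the minimum at the reactant end of the path at B3LYP-D3(BJ)/def2-SVP in the gas phase was 2.6 kcal/mol too high.

How advanced are the forming and breaking bonds at this saddle point? The blind forecast that the transition state would be late does not hold: at the transition state the two forming and breaking bonds stand, on average, at 55% of their change in bond order; under 40% counts as early and over 60% as late, so it is central; the per cent of the stretch measures something else, the place on the way.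

Do the two bonds change together or one after the other? The blind forecast that O7-C4 would change before C11-C6 along the path holds: along the path C11-C6 lags behind O7-C4. O7-C4 reaches half of its change at 32% of the stretch of the path in which the bonds change, and C11-C6 reaches half of its change at 68% of that stretch. The blind forecast that the path would run in one stage holds: the path runs in one stage.

Beyond the saddle point, attention returns to C11-C6 and O7-C4: once 76% of the stretch of the path in which the bonds change lies behind, the electronic energy at B3LYP-D3(BJ)/def2-SVP in the gas phase has come to 33.4 kcal/mol above the minimum at the reactant end of the path; C11-C6 measures 2.06 Å (bond order 0.56), O7-C4 measures 2.51 Å (0.08). The path goes on beyond the point at 76% of that stretch: the energy there is still 22.1 kcal/mol above the minimum at the product end of the path. The step carries an 11.3 kcal/mol reaction energy in electronic energy between the minima at the two ends of the path at B3LYP-D3(BJ)/def2-SVP in the gas phase.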